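Reading the groups off the structures in `COC(=O)[c:4]1c(=O)o[cH:9][cH:2][cH:7]1.C1[CH:3]=[CH:6]1>>COC(=O)[C@@:4]12C(=O)O[C@@H:9]([CH:2]=[CH:7]1)[C@H:6]1C[C@@H:3]21`: on the pyrone, C4 carries the methyl ester and sits next to the lactone carbonyl carbon, while C9 carries one hydrogen and is bonded to the ring oxygen. C7 and C2, the two inner carbons of the diene, each carry one hydrogen. The step drawn here, read from left to right, is a Diels-Alder reaction of a 2-pyrone with an alkene.

The pyrone `COC(=O)[c:4]1[cH:7][cH:2][cH:9]oc1=O` is a six-membered ring of five carbons and one oxygen, and the diene runs C4, C7, C2, C9 inside it. Written with localised double bonds, C4-C7 and C2-C9 are the double bonds of that diene, and C7-C2 is the single bond between them. The alkene `[CH:6]1=[CH:3]C1` is cyclopropene: a three-membered ring of C3, C6 and one methylene carbon, with C3-C6 as its double bond. C3 and C6 each carry one hydrogen. The methylene carbon and the ester group take part in none of the bond changes.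

Two bonds form: C4-C3 joins the ester-bearing carbon to one alkene carbon, and C9-C6 joins the oxygen-bearing carbon to the other. C3-C6, C4-C7 and C2-C9 each drop to a single bond. C7-C2 rises to a double bond.

New in the product `COC(=O)[C@:4]12[CH:7]=[CH:2][C@H:9](OC1=O)[C@H:6]1C[C@H:3]12` is a six-membered carbocycle through C4, C3, C6, C9, C2 and C7, bridged between C4 and C9 by the lactone carbonyl carbon and the ring oxygen, with the three-membered ring fused on at C3 and C6. C4 is now a quaternary carbon bearing the ester, the lactone carbonyl carbon, C7 and C3; C9 bears the ring oxygen, its hydrogen, C2 and C6.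

Geometries from B3LYP-D3(BJ)/def2-SVP; on them electronic energies in the gas phase, barriers from the separated molecules. Between B3LYP-D3(BJ)/def2-SVP and ωB97M-V/def2-TZVP this step's barrier moves by +3.7 kcal/mol: from 4.7 kcal/mol to 8.4 kcal/mol. In its class, 31 steps computed alike, the same change comes to +4.8 kcal/mol in the median and to between +3.9 kcal/mol and +6.6 kcal/mol in eight of ten: this step lies under the lower end of that span. In eight of ten or more of these steps the class's median, added to the barrier at B3LYP-D3(BJ)/def2-SVP, gave the barrier at ωB97M-V/def2-TZVP to within 1.8 kcal/mol: on a next step of the class computed alike allow for that much. Tried on this step: 9.5 kcal/mol expected, 8.4 kcal/mol found at ωB97M-V/def2-TZVP: off by 1.1 kcal/mol, inside the allowance.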